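`C=C[C:5]#[N+:3][O-:4].CC/[CH:7]=[CH:9]/[N+](=O)[O-]`

Which bonds have to be made and broken to join C5 to C9 and O4 to C7 in `C=C[C:5]#[N+:3][O-:4].CC/[CH:7]=[CH:9]/[N+](=O)[O-]>>C=C[C:5]1=[N:3][O:4][C@@H:7](CC)[C@@H:9]1[N+](=O)[O-]`?

The step drawn here, read from left to right, is a 1,3-dipolar cycloaddition of a nitrile oxide to an alkene.

Take it atom by atom, starting with the left-hand molecule. It is the nitrile oxide: C5 is triple-bonded to N3, N3 bears a formal positive charge and is bonded to O4, which bears a formal negative charge, and C5 also carries a vinyl group. The right-hand molecule is a butene with a nitro group: C7 and C9 are joined by a double bond drawn trans, C7 carries an ethyl group and one hydrogen, and C9 carries the nitro group and one hydrogen. Two bonds form, C5-C9 and O4-C7. No bond breaks outright. C9-C7 drops to a single bond, and C5-N3 is drawn as a double bond on the product side. The single product holds a ring of five atoms, running C5, N3, O4, C7, C9. N3 and O4 carry no formal charge there. C7 and C9 are stereocentres in this ring, each drawn with a set configuration.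

By reaction energy is meant the difference between the separate, relaxed molecules of the two sides; the energies are electronic, in the gas phase; one set of geometries, optimised at B3LYP-D3(BJ)/def2-SVP, serves both levels. At M06-2X/def2-TZVP this step's reaction energy is -45.1 kcal/mol; at ωB97M-V/def2-TZVP it is -49.3 kcal/mol, a shift of -4.2 kcal/mol. In this class, with 1,539 steps counted, the median shift is -4.3 kcal/mol, with eight of ten between -5.1 kcal/mol and -3.3 kcal/mol; this step is among those counted and lies inside that span. For a further step in this class, the reaction energy at ωB97M-V/def2-TZVP is estimated as the one at M06-2X/def2-TZVP less 4.3 kcal/mol, give or take 1.0 kcal/mol, that span's farthest reach from its median; the margin tells how well the one level can stand in for the other in this class, not how accurate either is. On this step: -45.1 kcal/mol less 4.3 kcal/mol gives -49.4 kcal/mol, where ωB97M-V/def2-TZVP gives -49.3 kcal/mol, a gap of 0.1 kcal/mol, inside the margin.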